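Take the reaction as drawn, `FC(F)[N+:4]([CH-:2][CH:9]=[CH2:8])=[CH2:1]>>FC(F)[N:4]1[CH:2]=[CH:9][CH2:8][CH2:1]1`, and read off the groups on and next to the reacting atoms. As drawn, from left to right, this step is a 1,5-electrocyclisation of a C-vinyl azomethine ylide.

What does the left side hold? Nitrogen N4 carries a formal positive charge and three groups. One is the difluoromethyl group, whose carbon bears both fluorines and is joined to N4. The second is the methylene end C1, tied to N4 by a double bond. The third is C2, which bears one hydrogen and a formal negative charge. C2 also carries the vinyl group: C9 is its inner carbon, with one hydrogen, and C8 is its terminal methylene, with C9 and C8 joined by a double bond. Read along the chain and you pass C1, N4, C2, C9 and C8, five atoms in a row with a methylene carbon at each end. The two formal charges stand on neighbouring atoms, and the molecule as a whole is neutral.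

Which bonds change? The two chain ends join, and the C1-C8 bond forms. N4-C1 drops to a single bond. C9-C8 drops to a single bond as well, and C2-C9 rises to a double bond.

What is new on the right, in `FC(F)[N:4]1[CH:2]=[CH:9][CH2:8][CH2:1]1`? You now have a five-membered ring of N4, C2, C9, C8 and C1, with no formal charge left. N4 is a neutral ring nitrogen that keeps the difluoromethyl group, and C1 and C8 are neighbouring ring methylene carbons.

Barriers from the reactant at its lowest located minimum, in electronic energy, in the gas phase, on geometries optimised at B3LYP-D3(BJ)/def2-SVP. +0.3 kcal/mol: by so much this step's barrier moves from B3LYP-D3(BJ)/def2-SVP, 8.2 kcal/mol, to B3LYP-D3(BJ)/def2-TZVP, 8.5 kcal/mol. In its class, 93 steps computed alike, the same change comes to +0.5 kcal/mol in the median and to between +0.3 kcal/mol and +1.0 kcal/mol in eight of ten: this step lies at the lower edge of that span. Between B3LYP-D3(BJ)/def2-SVP and B3LYP-D3(BJ)/def2-TZVP the class's median move is small, +0.5 kcal/mol: on a next step of this class computed alike it is the allowance that counts: 0.5 kcal/mol around the barrier at B3LYP-D3(BJ)/def2-SVP with the median added, as in eight of ten or more of these steps. On this step itself 8.2 kcal/mol with the median added gives 8.7 kcal/mol, 0.2 kcal/mol from the 8.5 kcal/mol at B3LYP-D3(BJ)/def2-TZVP: within that allowance; with nothing added the two barriers lie 0.3 kcal/mol apart; this step is itself among the 93 steps counted.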